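`C[CH:9]([OH:7])[C:3](C)(N)N`

The ring in which the bonds change holds four atoms at the saddle point, C3, C9, O7 and H7, and the reaction as drawn is `C[CH:9]([OH:7])[C:3](C)(N)N>>C[CH:3](N)N.C[CH:9]=[O:7]`. The bonds that change in this step: a carbon-hydrogen bond forms, a carbon-carbon bond breaks, a hydrogen-oxygen bond breaks and a carbon-oxygen single bond becomes a double bond; the members of its class, steps that start from one molecule, drawn from two public data sets and recomputed here, share this pattern. Membership goes by the changing bonds and by which of them share an atom, not by what else the molecule bears; the largest member has 10 non-hydrogen atoms.

What is the starting molecule? It is `C[CH:9]([OH:7])[C:3](C)(N)N`, a single neutral molecule with a chain of four carbon atoms and a methyl group at each end. The two inner carbons, C9 and C3, are bonded to each other.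

What sits at C9? This carbon carries a methyl group, one hydrogen and the hydroxyl group, whose oxygen is O7 and whose hydrogen is H7.

What sits at C3? This carbon carries a methyl group and two amino groups, and its fourth bond is the one to C9. It bears no hydrogen in the reactant.

Which bonds change, and between which atoms? O7-H7 breaks and C3-H7 forms, which carries the hydrogen from oxygen to carbon. C3-C9 breaks, and the chain comes apart between its two inner carbons. C9-O7 rises to a double bond.

What comes out? Two molecules stand where there was one: `C[CH:3](N)N`, whose C3 now bears the former H7 in the place of C9, and the aldehyde `C[CH:9]=[O:7]`, whose oxygen O7 bears no hydrogen.

The two barriers are taken from the minimum at the reactant end of the path; one level serves throughout, B3LYP-D3(BJ)/def2-SVP, for geometries and harmonic frequencies too; free energies are for an ideal gas at 1 atm, 298.15 K; in this class one molecule passes through the saddle point. A free energy of activation holds more than the electronic barrier: the changes in zero-point energy and thermal enthalpy, and the entropy change times minus the temperature. This step has an electronic barrier of 85.9 kcal/mol; in free energy it stands at 79.4 kcal/mol: a correction of -6.5 kcal/mol. By itself the entropy term is -1.3 kcal/mol: on one molecule's way to the saddle point, translation and nearly all rotation stay as they were. Counted over 191 of the class's steps, the correction has a median of -5.2 kcal/mol; the middle four fifths reach from -6.4 kcal/mol to -3.9 kcal/mol; the step told here lies under that range. A margin of 1.3 kcal/mol around the electronic barrier less 5.2 kcal/mol took in at least four in five of these steps: keep it for a further step. What the median correction gives here, 80.7 kcal/mol, misses the computed 79.4 kcal/mol by 1.3 kcal/mol: inside the margin; the margin is the longer of that range's two sides from the median, so a step beyond the end nearer the median can still lie inside it.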